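How does the step `C[C:2]1([NH:7][N:4]=[C:8](N)N)C[CH2:9]1>>C[C-:2]1C[CH2:9][C:8](N)(N)[N:4]=[NH+:7]1` run from one end of its path to the other, and how high is its barrier?

The reactant holds a three-membered ring. C2 and C9 belong to that ring, and C2 also carries a methyl group and N7. N7 is joined to N4, and C8 is double-bonded to N4 and carries two amino groups. The product holds a six-membered ring. In it C2 has a formal negative charge, N7 has a formal positive charge, and C8 keeps both amino groups. As drawn, C9-C8 forms, C2-C9 breaks, C8-N4 drops to a single bond and N4-N7 rises to a double bond.

From the structures one would expect a costly step. The forecaster expected the electrons of the broken bond to stay on C2 as a poorly stabilised carbanion, but this misreads the drawn product, an azomethine imine in which that charge is delocalised onto N4. The forecaster reasoned that the two amino groups would make C8 a poor target for a carbon nucleophile. The forecaster reasoned that C9 would have to swing away from C2 to come near C8. It expected scission of C2-C9 to lead and formation of C9-C8 to come next. The forecaster reasoned that a strongly uphill outcome would make the transition state late. It expected the path to run in two stages.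

Now the path itself. Unless something else is named, an energy here is an electronic energy at B3LYP-D3(BJ)/def2-SVP in the gas phase, and a barrier is counted from the minimum at the reactant end of the path. The charges are IAO charges and the bond orders are of Wiberg's kind, in the IAO basis. The atoms to look at are C2, C9 and C8. 25% into the stretch of the path in which the bonds change, the electronic energy at B3LYP-D3(BJ)/def2-SVP in the gas phase stands at 37.2 kcal/mol above the minimum at the reactant end of the path; C9-C8 is 2.77 Å long (bond order 0.03), C2-C9 is 2.06 Å long (0.61).

Where does the transition state lie? The transition state comes at 58% of the stretch of the path in which the bonds change. The blind forecast that the transition state would be late does not hold: judged by how far the bond changes have come, the transition state is central. The climb to this saddle point is a barrier in electronic energy above the minimum at the reactant end of the path at B3LYP-D3(BJ)/def2-SVP in the gas phase that comes to 51.7 kcal/mol. Beside it stands a barrier in electronic energy above the minimum at the reactant end of the path at ωB97M-V/def2-TZVP//B3LYP-D3(BJ)/def2-SVP in the gas phase that comes to 55.2 kcal/mol. For the height, the blind forecast of 55.0 kcal/mol for the barrier in electronic energy above the minimum at the reactant end of the path at B3LYP-D3(BJ)/def2-SVP in the gas phase lies 3.3 kcal/mol over the calculated value.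

Do C2-C9 and C9-C8 change together or one after the other? C2-C9 reaches half of its change at 38% of the stretch of the path in which the bonds change, and C9-C8 reaches half of its change at 68% of that stretch. At the transition state, C9-C8 is less advanced than C2-C9. As for the sequence, the blind forecast that C2-C9 would change before C9-C8 along the path holds: along the path C2-C9 changes before C9-C8. On the shape of the path, the forecast that the path would run in two stages does not hold: along the path the bonds change in one stage.

The atom to watch next is C9, between its old partner C2 and its new partner C8. 75% into the stretch of the path in which the bonds change, the electronic energy at B3LYP-D3(BJ)/def2-SVP in the gas phase stands at 46.2 kcal/mol above the minimum at the reactant end of the path; C9-C8 is 2.15 Å long (bond order 0.59), C2-C9 is 2.37 Å long (0.04). At 75% of that stretch the path is not yet at its end: the energy there lies 48.8 kcal/mol above the minimum at the product end of the path. The step as a whole has a reaction energy of -2.6 kcal/mol in electronic energy between the minima at the two ends of the path at B3LYP-D3(BJ)/def2-SVP in the gas phase. At this level and between these minima, the forecast of a strongly uphill outcome does not hold.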